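The question is how high the barrier of the step `COC(=O)C[C:7](=O)[C:2]1(C)[CH:8]=[CH:5][CH:4]=[CH:9]1>>COC(=O)C[C:7](=O)[C@@H:8]1[C:2](C)=[CH:9][CH:4]=[CH:5]1` lies, and how far that figure depends on the way it is computed.

Both ends of the step are five-membered carbon rings. In the reactant, C2 carries a methyl group and the ketone carbon C7, whose chain ends in a methyl ester group. C2 sits between C8 and C9, two ring carbons that each bear one hydrogen, with C8 double-bonded to C5 and C9 double-bonded to C4. C7-C2 breaks and C7-C8 forms. In the drawn product, C8 bears a hydrogen and the acyl group, and C2 still carries its methyl group. C2-C9 rises to a double bond and C5-C4 rises to a double bond, while C8-C5 drops to a single bond and C4-C9 drops to a single bond.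

The step drawn here, read from left to right, is a [1,5]-sigmatropic shift of an acyl group around a cyclopentadiene ring.

The forecaster pictured a compact bridged transition state in which C7 spans C2 and C8. The forecaster reasoned that the empty pi orbital of the carbonyl carbon would accept electron density from the ring. That bridging should put the barrier well below that of a methyl migration. The methyl group and the ketone side chain around C7 should raise it somewhat. The forecaster expected the step to run downhill, because the carbon bearing the methyl group would turn from a quaternary ring carbon into a carbon of the conjugated diene. The acyl group would sit on a saturated ring carbon at both ends, and that should limit the gain.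

What follows is electronic energy at ωB97M-V/def2-TZVP on geometries from B3LYP-D3(BJ)/def2-SVP in the gas phase, with each barrier counted from the reactant at its lowest located minimum, wherever nothing else is named.

The answer to the question is a barrier of 31.2 kcal/mol above the reactant at its lowest located minimum, in electronic energy at ωB97M-V/def2-TZVP//B3LYP-D3(BJ)/def2-SVP in the gas phase. The blind forecast of 19.0 kcal/mol for the barrier in electronic energy above the reactant at its lowest located minimum at ωB97M-V/def2-TZVP//B3LYP-D3(BJ)/def2-SVP in the gas phase lies 12.2 kcal/mol under the calculated value.

The level of theory comes next. With the saddle point and the minima on both sides kept as optimised at B3LYP-D3(BJ)/def2-SVP, the barrier in electronic energy above the reactant at its lowest located minimum in the gas phase comes to 27.9 kcal/mol at B3LYP-D3(BJ)/def2-SVP, 28.5 kcal/mol at B3LYP-D3(BJ)/6-31G(d), 27.3 kcal/mol at PBE0-D3(BJ)/def2-TZVP and 31.2 kcal/mol at ωB97M-V/def2-TZVP. Set against the level of the geometries, from B3LYP-D3(BJ)/def2-SVP to B3LYP-D3(BJ)/6-31G(d)//B3LYP-D3(BJ)/def2-SVP the barrier, counted from the reactant at its lowest located minimum, moves by 0.6 kcal/mol: the two values count as about the same; both barriers are in electronic energy in the gas phase. Turning to the third level, from B3LYP-D3(BJ)/def2-SVP to PBE0-D3(BJ)/def2-TZVP//B3LYP-D3(BJ)/def2-SVP the barrier, counted from the reactant at its lowest located minimum, moves by 0.6 kcal/mol: the two values count as about the same; both barriers are in electronic energy in the gas phase.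

A continuum around the molecule is the last thing varied. The barrier, counted from the reactant at its lowest located minimum, falls by 1.4 kcal/mol on the way from the gas phase into a conductor-like polarizable continuum model of acetonitrile, at B3LYP-D3(BJ)/def2-SVP, in electronic energy. With the other model of that solvent, the barrier, counted from the reactant at its lowest located minimum, falls by 1.9 kcal/mol on the way from the gas phase into the SMD (solvation model based on density) continuum model of acetonitrile, at B3LYP-D3(BJ)/def2-SVP, in electronic energy. Toluene comes next: the barrier, counted from the reactant at its lowest located minimum, moves by 0.7 kcal/mol on the way from the gas phase into a conductor-like polarizable continuum model of toluene, at B3LYP-D3(BJ)/def2-SVP, in electronic energy: the two values count as about the same. With the other model of toluene, the barrier, counted from the reactant at its lowest located minimum, moves by 0.8 kcal/mol on the way from the gas phase into the SMD (solvation model based on density) continuum model of toluene, at B3LYP-D3(BJ)/def2-SVP, in electronic energy: the two values count as about the same.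

That leaves the place where the step leads. The path ends with a reaction energy of -2.5 kcal/mol between the minima at the two ends of the path, in electronic energy at ωB97M-V/def2-TZVP//B3LYP-D3(BJ)/def2-SVP in the gas phase. The calculation also finds a reaction energy of -4.2 kcal/mol between the minima at the two ends of the path, in electronic energy at B3LYP-D3(BJ)/def2-SVP in the gas phase. The step has a reaction energy of -2.0 kcal/mol between the reactant and the product, each at its lowest located minimum, in electronic energy at ωB97M-V/def2-TZVP//B3LYP-D3(BJ)/def2-SVP in the gas phase. The blind forecast of -4.0 kcal/mol for the reaction energy in electronic energy between the reactant and the product, each at its lowest located minimum at ωB97M-V/def2-TZVP//B3LYP-D3(BJ)/def2-SVP in the gas phase lies 2.0 kcal/mol under the calculated value and counts as a hit.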